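Two bonds have to change in `C[C:7](C)(C)[N@@H+:3](C)[O-:4]>>C[C:7](C)(C)[O:4][NH:3]C`. C7-O4 forms. C7-N3 breaks. The steps of one class all share one pattern of changing bonds between the same elements; in this step a carbon-oxygen bond forms and a carbon-nitrogen bond breaks; the members are steps that start from one molecule, taken from a public data set and computed anew. Of a structure only the changing bonds, and which of them have an atom in common, decide on membership; 10 non-hydrogen atoms is the largest member's size. The reactant is a single molecule, neutral overall, with two formal charges on neighbouring atoms: a positive charge on N3 and a negative charge on O4. N3 has four different substituents: a hydrogen, a methyl group, the oxygen O4 and a tert-butyl group attached through its central carbon C7. The drawing gives N3 a defined configuration. O4 has N3 as its sole bonded neighbour and is a terminal atom. C7 bears three methyl groups besides N3 and has no hydrogen. In the product, the new C7-O4 bond makes O4 the link between the tert-butyl group and N3, and O4 carries no formal charge. C7 now bears its three methyl groups and O4. N3 bears a hydrogen, a methyl group and O4, and it is neutral. One level throughout, B3LYP-D3(BJ)/def2-SVP, gas phase, geometries and harmonic frequencies included; in this class one molecule passes through the saddle point; each barrier is taken from the minimum at the reactant end of the path. No vibration is ever at rest; what all of them keep at absolute zero is the zero-point energy, and its change enters the barrier. The electronic barrier of this step, 59.4 kcal/mol, becomes 56.7 kcal/mol with zero-point energy: the correction amounts to -2.7 kcal/mol. In the 137 steps counted for this class the median correction is -2.1 kcal/mol, four in five from -2.7 kcal/mol to -0.9 kcal/mol; this step's correction lies at the lower end of that range. With only the electronic barrier of a further step in hand: take off 2.1 kcal/mol, keep 1.2 kcal/mol as margin; at least four of five counted steps lay inside. Here: 57.3 kcal/mol with the median correction, 56.7 kcal/mol by the calculation: 0.6 kcal/mol apart, inside the margin.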